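`[H]/[N:9]=[CH:2]/[C:6](=C)[CH:1](N)[OH:3]`

I start with the ring of six reacting atoms at the saddle point: N9, C2, C6, C1, O3 and H3. I trace it on the reactant, `[H]/[N:9]=[CH:2]/[C:6](=C)[CH:1](N)[OH:3]`. N9 is doubly bonded to C2. C2 is joined to C6. C6 carries C1. C1 carries O3, and O3 holds H3. The chain runs from the imine nitrogen to the hydroxyl hydrogen.

Now I move the bonds. H3 leaves the oxygen: O3-H3 breaks. It lands on the nitrogen: N9-H3 forms. The link between the two fragments goes: C1-C6 breaks. That leaves two molecules. One is `N[CH:1]=[O:3]`, where C1-O3 rises to a double bond. The other is `C=[C:6]=[CH:2][NH2:9]`, where C2-C6 rises to a double bond and N9-C2 drops to a single bond. I count three bonds made or broken as drawn and three that change order. I commit to that picture.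

What does the climb cost? And how does the number move when the level changes, while the geometries stay those of the first optimisation? I need a convention for the energies: barriers are counted from the minimum at the reactant end of the path; unless something else is named they are given in electronic energy, in the gas phase, at B3LYP-D3(BJ)/def2-SVP.

For the climb at the geometry's own level the calculation gives a barrier of 32.1 kcal/mol in electronic energy above the minimum at the reactant end of the path at B3LYP-D3(BJ)/def2-SVP in the gas phase. Across the step it gives a reaction energy of 6.3 kcal/mol in electronic energy between the minima at the two ends of the path at B3LYP-D3(BJ)/def2-SVP in the gas phase.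

Next functional. The calculation gives a barrier of 38.8 kcal/mol in electronic energy above the minimum at the reactant end of the path at M06-2X/def2-TZVP//B3LYP-D3(BJ)/def2-SVP in the gas phase. As for the shift, going from B3LYP-D3(BJ)/def2-SVP to M06-2X/def2-TZVP//B3LYP-D3(BJ)/def2-SVP, in electronic energy in the gas phase, raises the barrier, counted from the minimum at the reactant end of the path, by 6.6 kcal/mol. The two ends of the path are separated here by a reaction energy of 9.9 kcal/mol in electronic energy between the minima at the two ends of the path at M06-2X/def2-TZVP//B3LYP-D3(BJ)/def2-SVP in the gas phase.

Third functional. Here the calculation gives a barrier of 39.2 kcal/mol in electronic energy above the minimum at the reactant end of the path at ωB97M-V/def2-TZVP//B3LYP-D3(BJ)/def2-SVP in the gas phase. Across the step it gives a reaction energy of 9.8 kcal/mol in electronic energy between the minima at the two ends of the path at ωB97M-V/def2-TZVP//B3LYP-D3(BJ)/def2-SVP in the gas phase. As for the shift against the geometry's own level, going from B3LYP-D3(BJ)/def2-SVP to ωB97M-V/def2-TZVP//B3LYP-D3(BJ)/def2-SVP, in electronic energy in the gas phase, raises the barrier, counted from the minimum at the reactant end of the path, by 7.1 kcal/mol.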